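Read from left to right, `COC(OC)[C:8](/[CH:3]=[N:9]/C)=[N+:2]=[N-:7]>>COC(OC)[c:8]1[cH:3][n:9](C)[n:7][n:2]1` has one bond to make, N9-N7, and none that breaks outright. The remaining bonds change in order. N9-C3 and C8-N2 drop to single bonds, C3-C8 gains double-bond character, and N2-N7, the end of the diazo unit, becomes a ring bond. In the reactant `C/[N:9]=[CH:3]/[C:8](=[N+:2]=[N-:7])C(OC)OC`, the atoms N9, C3, C8, N2 and N7 form an open chain. N9 is the imine nitrogen and carries a methyl group, C3 carries a hydrogen, and C8 carries the dimethoxymethyl group. N2 and N7 hold the formal positive and negative charges of the diazo unit. The new bond joins the two ends of this chain. The product `COC(OC)c1cn(C)nn1` holds a five-membered ring, free of formal charges, with the methyl group on a ring nitrogen and the dimethoxymethyl group on a ring carbon. The step drawn here, read from left to right, is a ring closure of an alpha-diazoimine to a 1,2,3-triazole.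

How high does the saddle point stand above the open chain? How much energy separates the two relaxed sides? And how far does each answer differ from one level to the next? The saddle point and the minima on both sides were optimised at B3LYP-D3(BJ)/def2-SVP, and each other level named below is a single point on those geometries. What follows is electronic energy at B3LYP-D3(BJ)/def2-SVP in the gas phase wherever nothing else is named, with each barrier counted from the reactant at its lowest located minimum. The climb to the saddle point comes out as a 7.8 kcal/mol barrier in electronic energy above the reactant at its lowest located minimum at B3LYP-D3(BJ)/def2-SVP in the gas phase. For the whole step, the calculation has a -23.0 kcal/mol reaction energy in electronic energy between the separate, relaxed molecules of the two sides at B3LYP-D3(BJ)/def2-SVP in the gas phase.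

Five single-point levels remain. The first of them has a 7.7 kcal/mol barrier in electronic energy above the reactant at its lowest located minimum at B3LYP/6-31G(d)//B3LYP-D3(BJ)/def2-SVP in the gas phase. The step as a whole comes to a -23.4 kcal/mol reaction energy in electronic energy between the separate, relaxed molecules of the two sides at B3LYP/6-31G(d)//B3LYP-D3(BJ)/def2-SVP in the gas phase. In electronic energy in the gas phase, the change from B3LYP-D3(BJ)/def2-SVP to B3LYP/6-31G(d)//B3LYP-D3(BJ)/def2-SVP moves the barrier, counted from the reactant at its lowest located minimum, by 0.1 kcal/mol, which counts as about the same.

Another functional name enters next, and the saddle point now stands at a 9.0 kcal/mol barrier in electronic energy above the reactant at its lowest located minimum at PBE0-D3(BJ)/def2-TZVP//B3LYP-D3(BJ)/def2-SVP in the gas phase. For the step as a whole, the result is a -27.5 kcal/mol reaction energy in electronic energy between the separate, relaxed molecules of the two sides at PBE0-D3(BJ)/def2-TZVP//B3LYP-D3(BJ)/def2-SVP in the gas phase. In electronic energy in the gas phase, the change from B3LYP-D3(BJ)/def2-SVP to PBE0-D3(BJ)/def2-TZVP//B3LYP-D3(BJ)/def2-SVP raises the barrier, counted from the reactant at its lowest located minimum, by 1.2 kcal/mol.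

Next comes a pair of levels that share one functional name and differ in basis set, and the climb at the opening member is a 9.1 kcal/mol barrier in electronic energy above the reactant at its lowest located minimum at ωB97X-D/6-311+G(d,p)//B3LYP-D3(BJ)/def2-SVP in the gas phase. The two sides stand at a -27.6 kcal/mol reaction energy in electronic energy between the separate, relaxed molecules of the two sides at ωB97X-D/6-311+G(d,p)//B3LYP-D3(BJ)/def2-SVP in the gas phase. In electronic energy in the gas phase, the change from B3LYP-D3(BJ)/def2-SVP to ωB97X-D/6-311+G(d,p)//B3LYP-D3(BJ)/def2-SVP raises the barrier, counted from the reactant at its lowest located minimum, by 1.3 kcal/mol.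

The second member of the pair has a 10.0 kcal/mol barrier in electronic energy above the reactant at its lowest located minimum at ωB97X-D/def2-TZVP//B3LYP-D3(BJ)/def2-SVP in the gas phase. The step as a whole comes to a -27.0 kcal/mol reaction energy in electronic energy between the separate, relaxed molecules of the two sides at ωB97X-D/def2-TZVP//B3LYP-D3(BJ)/def2-SVP in the gas phase. In electronic energy in the gas phase, the change from B3LYP-D3(BJ)/def2-SVP to ωB97X-D/def2-TZVP//B3LYP-D3(BJ)/def2-SVP raises the barrier, counted from the reactant at its lowest located minimum, by 2.1 kcal/mol.

The series closes with a climb to the saddle point of an 11.7 kcal/mol barrier in electronic energy above the reactant at its lowest located minimum at M06-2X/def2-TZVP//B3LYP-D3(BJ)/def2-SVP in the gas phase. Ring closure as a whole comes to a -25.8 kcal/mol reaction energy in electronic energy between the separate, relaxed molecules of the two sides at M06-2X/def2-TZVP//B3LYP-D3(BJ)/def2-SVP in the gas phase. In electronic energy in the gas phase, the change from B3LYP-D3(BJ)/def2-SVP to M06-2X/def2-TZVP//B3LYP-D3(BJ)/def2-SVP raises the barrier, counted from the reactant at its lowest located minimum, by 3.9 kcal/mol.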